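In `Cl/[CH:4]=[CH:5]/[CH:9]=[CH2:6].O=C[C:3](F)=[CH2:8]>>O=C[C@@:3]1(F)[C@@H:4](Cl)[CH:5]=[CH:9][CH2:6][CH2:8]1`, C4 carries a chlorine atom and is double-bonded to C5. C5 is bonded to C9, and C9 is double-bonded to the methylene end C6. In the partner, C3 carries a fluorine atom and a formyl group, and it is double-bonded to the methylene end C8. Of the two atoms that join, C4 bears chlorine, while C3 bears fluorine and the formyl group. C6-C8 and C4-C3 are the two bonds that form, and the product holds a ring of six atoms. C5-C4, C6-C9 and C8-C3 each drop to a single bond, and C9-C5 rises to a double bond.

The step drawn here, read from left to right, is a Diels-Alder reaction.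

At which level were the structures found? The saddle point and the minima on both sides were optimised at B3LYP-D3(BJ)/def2-SVP in the gas phase. At the saddle point the reacting atoms form a ring of six atoms, and the transition state is endo, with the formyl group s-cis to the C8-C3 double bond. Every other level here is a single point on those structures.

How high is the barrier at the geometry's own level, and what is the reaction energy? For the energies that come now, unless the sentence names something else, read every energy as electronic energy at B3LYP-D3(BJ)/def2-SVP in the gas phase and every barrier as measured from the separated molecules. The calculation finds a barrier of 9.0 kcal/mol at B3LYP-D3(BJ)/def2-SVP in the gas phase, in electronic energy, above the separated molecules. For the two sides it has a -45.7 kcal/mol reaction energy at B3LYP-D3(BJ)/def2-SVP in the gas phase, in electronic energy, between the separate, relaxed molecules of the two sides.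

What does B3LYP/6-31G(d) make of these structures? Its single point yields a barrier of 18.1 kcal/mol at B3LYP/6-31G(d)//B3LYP-D3(BJ)/def2-SVP in the gas phase, in electronic energy, above the separated molecules. Between the two sides stands a -36.5 kcal/mol reaction energy at B3LYP/6-31G(d)//B3LYP-D3(BJ)/def2-SVP in the gas phase, in electronic energy, between the separate, relaxed molecules of the two sides. Going from B3LYP-D3(BJ)/def2-SVP to B3LYP/6-31G(d)//B3LYP-D3(BJ)/def2-SVP, in electronic energy in the gas phase, raises the barrier, counted from the separated molecules, by 9.1 kcal/mol.

Now for PBE0-D3(BJ)/def2-TZVP: what are its two numbers? The saddle point comes out with a barrier of 10.4 kcal/mol at PBE0-D3(BJ)/def2-TZVP//B3LYP-D3(BJ)/def2-SVP in the gas phase, in electronic energy, above the separated molecules. The two sides are separated by a -48.0 kcal/mol reaction energy at PBE0-D3(BJ)/def2-TZVP//B3LYP-D3(BJ)/def2-SVP in the gas phase, in electronic energy, between the separate, relaxed molecules of the two sides. Going from B3LYP-D3(BJ)/def2-SVP to PBE0-D3(BJ)/def2-TZVP//B3LYP-D3(BJ)/def2-SVP, in electronic energy in the gas phase, raises the barrier, counted from the separated molecules, by 1.4 kcal/mol.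

And M06-2X/def2-TZVP? This single point returns a barrier of 16.0 kcal/mol at M06-2X/def2-TZVP//B3LYP-D3(BJ)/def2-SVP in the gas phase, in electronic energy, above the separated molecules. For the two sides there is a -44.9 kcal/mol reaction energy at M06-2X/def2-TZVP//B3LYP-D3(BJ)/def2-SVP in the gas phase, in electronic energy, between the separate, relaxed molecules of the two sides. Going from B3LYP-D3(BJ)/def2-SVP to M06-2X/def2-TZVP//B3LYP-D3(BJ)/def2-SVP, in electronic energy in the gas phase, raises the barrier, counted from the separated molecules, by 7.0 kcal/mol.

Two levels remain, and ωB97X-D/def2-SVP is taken up next. What does it give? Its barrier entry is a barrier of 13.9 kcal/mol at ωB97X-D/def2-SVP//B3LYP-D3(BJ)/def2-SVP in the gas phase, in electronic energy, above the separated molecules. Its entry for the two sides is a -52.0 kcal/mol reaction energy at ωB97X-D/def2-SVP//B3LYP-D3(BJ)/def2-SVP in the gas phase, in electronic energy, between the separate, relaxed molecules of the two sides. Going from B3LYP-D3(BJ)/def2-SVP to ωB97X-D/def2-SVP//B3LYP-D3(BJ)/def2-SVP, in electronic energy in the gas phase, raises the barrier, counted from the separated molecules, by 4.9 kcal/mol.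

What, finally, does ωB97M-V/def2-TZVP give on the same structures? The saddle point carries a barrier of 17.5 kcal/mol at ωB97M-V/def2-TZVP//B3LYP-D3(BJ)/def2-SVP in the gas phase, in electronic energy, above the separated molecules. The two sides show a -47.2 kcal/mol reaction energy at ωB97M-V/def2-TZVP//B3LYP-D3(BJ)/def2-SVP in the gas phase, in electronic energy, between the separate, relaxed molecules of the two sides. Going from B3LYP-D3(BJ)/def2-SVP to ωB97M-V/def2-TZVP//B3LYP-D3(BJ)/def2-SVP, in electronic energy in the gas phase, raises the barrier, counted from the separated molecules, by 8.5 kcal/mol.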